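In `CC[C:1]1=[C:3](OC)[C@H:5]2CC[C@@H:9]1[C:2]2=[O:8]>>CC[C:1]1=[CH:9]CC[CH:5]=[C:3]1OC.[C-:2]#[O+:8]`, the bonds that have to be broken are C5-C2 and C9-C2, the two links that hold the carbonyl carbon C2 to the ring carbons C5 and C9. No new bond forms between atoms that were apart. What has to be made are two double bonds out of single bonds: C5-C3 rises to a double bond and C1-C9 rises to a double bond, while C3-C1, the ring double bond of the reactant, drops to a single bond.

The ketone `CC[C:1]1=[C:3](OC)[C@H:5]2CC[C@@H:9]1[C:2]2=[O:8]` has a six-membered ring of C1, C3, C5, C9 and two methylene carbons, and C2 spans C5 and C9 as a one-carbon bridge, so C5 and C9 are the two bridgeheads. C1 carries the ethyl group, C3 carries the methoxy group, and C5 and C9 each carry one hydrogen. All of these stay in place in the drawn change, and the two methylene carbons keep their bonds.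

In the diene `CC[C:1]1=[CH:9]CC[CH:5]=[C:3]1OC` the bridge is gone and the same six ring atoms remain, with the double bonds C1-C9 and C5-C3 joined through C3-C1. C2 leaves with O8 as carbon monoxide, `[C-:2]#[O+:8]`, drawn with a triple bond, a formal minus charge on C2 and a formal plus charge on O8.

Drawn with arrows, three bonding electron pairs shift: the pair of C5-C2 becomes the new double bond C5-C3, the pair of the ring double bond passes to C1-C9, and the pair of C9-C2 stays on C2 as the lone pair of carbon monoxide. A lone pair of O8 also moves in to give the drawn triple bond. How high does the saddle point of this loss of carbon monoxide stand?

Energies are electronic, at B3LYP-D3(BJ)/def2-SVP; the barrier is counted from the minimum at the reactant end of the path; each number in a solvent rests on single points at the gas-phase geometries and is set against the gas phase; 0.5 kcal/mol or less counts as about the same.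

The calculation finds a barrier of 33.4 kcal/mol in the gas phase.

Both bonds that break, C5-C2 and C9-C2, end at the same atom, C2.

In the conductor-like model acetonitrile raises the barrier by 2.1 kcal/mol and toluene raises it by 1.2 kcal/mol.

In SMD acetonitrile raises the barrier by 3.0 kcal/mol and toluene raises it by 2.2 kcal/mol.

For toluene SMD leaves the barrier 1.0 kcal/mol above the conductor-like model's, the larger of the two gaps between the models.

Charges are IAO charges.

The labelled atoms are the ring carbons C1, C3, C5 and C9, the carbonyl carbon C2 and its oxygen O8, and the bonds that change at them are C5-C2 and C9-C2, which break, C5-C3 and C1-C9, which rise to double bonds, C3-C1, which drops to a single bond, and C2-O8, drawn double in the ketone and triple in carbon monoxide.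

At the transition state the labelled atoms bear 0.40 e less charge, signs aside, than at the reactant end of the path.

Take 100 steps computed alike whose labelled atoms bear over 0.10 e less charge, signs aside, at the transition state: acetonitrile in the conductor-like model lowers the barrier in 31 of them, leaves it about the same in 36 and raises it in 33; this step is among the 33 with the higher barrier; in SMD acetonitrile raises this step's barrier.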